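`[H]/N=[C:2](\[C:1](N)=N/[H])[CH2:8][CH:5]=O`

C2 carries an imine nitrogen, C1 next to it carries an amino group and an imine nitrogen of its own, C8 is a methylene carbon on C2, and C5, on C8, is an aldehyde carbon with its oxygen and one hydrogen. The step as drawn: `[H]/N=[C:2](\[C:1](N)=N/[H])[CH2:8][CH:5]=O>>N=[C:2]=[CH2:8].[H]/N=[C:1](/N)[CH:5]=O`. A carbon-carbon bond forms, two carbon-carbon bonds break and a carbon-carbon single bond becomes a double bond: this step and the other members of its class, steps that start from one molecule, taken from two public data sets and computed anew, share this pattern of bonds. For the class it counts which bonds change and which of them share an atom, nothing else in the molecule; no member has more than 10 non-hydrogen atoms.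

The reactant `[H]/N=[C:2]([CH2:8][CH:5]=O)\[C:1](N)=N/[H]` is a single open chain of four carbons in the order C1, C2, C8, C5. C1 and C5 are the two ends of that chain and share no bond. C1-C5 forms, joining the two ends. C8-C5 breaks, which detaches the aldehyde carbon from the methylene carbon, and C1-C2 breaks, which separates the chain into two molecules. C8-C2 rises to a double bond. At the saddle point C1, C2, C8 and C5 form a ring of four atoms. The new double bond gives `[CH2:8]=[C:2]=N`, in which C2 bears two double bonds, one to its imine nitrogen and one to C8, and C8 is a terminal methylene. The new C1-C5 bond gives `[H]/N=[C:1](/N)[CH:5]=O`, in which C1 bears the amino group, the imine nitrogen and the aldehyde carbon C5.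

Measured from the minimum at the reactant end of the path, the two barriers share one level, B3LYP-D3(BJ)/def2-SVP, which also gave geometries and harmonic frequencies; the gas counts as ideal, 1 atm, 298.15 K; in this class one molecule passes through the saddle point. A Gibbs free energy of activation adds to the electronic barrier the changes in zero-point energy, thermal enthalpy and, times minus the temperature, entropy. For this step the calculation gives 77.7 kcal/mol in electronic energy and 75.1 kcal/mol in free energy: its correction is -2.6 kcal/mol. -2.1 kcal/mol is the median correction over 406 of the class's steps, and -3.5 kcal/mol to -1.0 kcal/mol holds four in five of them; the step told here lies inside that range. With 2.1 kcal/mol taken off, the electronic barrier met the barrier in free energy within 1.4 kcal/mol in at least four of five counted steps; the same serves for a further step of the class. Applied here the rule yields 75.6 kcal/mol, the calculation 75.1 kcal/mol; that leaves 0.5 kcal/mol, which is inside the margin.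

How often such an estimate holds was counted on some computed cases of the class; for further cases it may hold less often.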